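We start with the neighbours on the board: a sulfonyl group carrying a trimethylphenyl ring, with a methyl group on each ring carbon flanking the sulfur, and a bridged cage holding two nitrogens. Both hang on a piperidine, and here is the whole molecule: `S([N:5]1[CH2:2][CH2:1][CH:6]([CH2:3][CH2:7]1)[N:4]1C2CCN(CC2)C1)(=O)(=O)c1c(C)cc(cc1C)C`. What happens here is a piperidine ring moving out of its chair. Let us walk round the ring: N5 bonds to C2 and C7, C2-C1 and C7-C3 continue the two sides, and C1 and C3 meet at C6, across the ring from N5. The sulfur sits on N5, and N4, a nitrogen of the cage, sits on C6. Geometries and energies were taken from OrbMol v2 (a neural network potential). From N4, one methylene leads to the second cage nitrogen, and a bridgehead carbon bonded to N4 reaches that same nitrogen through two ethylene bridges.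

The drawing leaves us several questions. Which way does the cage point from C6 at the outset? N4 on C6 is axial in the starting chair. Does this chair lie below its partner? Whether this chair is the lower of the two was not computed. And which shapes bound the step we follow? From the chair the ring moves to a twist-boat. The step ends before the opposite chair, which was left out.

Now we look at N5, with its sulfonyl group and two ring carbons: does it stay pyramidal along the path? In the chair the angle sum at N5 is about 345°, at the transition state 359°, in the twist-boat about 355°. How deep is the ring's fold at each point? The ring's puckering amplitude reads 0.60 Å at the transition state, against 0.56 Å in the chair and 0.76 Å in the twist-boat. The potential was built to copy ωB97M-V in def2-TZVPD. What, then, does the motion cost?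

The zero is the starting minimum, with gas-phase electronic energy, where nothing else is named. The step takes a 5.5 kcal/mol barrier in electronic energy. The path started from a single starting conformer. Our next line on the board gives a free energy barrier of 6.1 kcal/mol at 298 K (Grimme's treatment of low modes). We also note 3.3 kcal/mol in electronic energy for the reverse step. The end lies 2.2 kcal/mol above the start in electronic energy, and in free energy at 298 K the end lies at 2.7 kcal/mol against the start.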